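Which bonds change in the step below, what barrier does it have in two kinds of calculation, and what does that say for a next step of its class?

In `O=c1o[cH:3][cH:5][cH:6][c:4]1C(F)(F)F.c1coc([C:2]#[CH:1])c1>>O=C1O[C@@H:3]2[CH:5]=[CH:6][C@@:4]1(C(F)(F)F)[CH:1]=[C:2]2c1ccco1`, a trifluoromethyl group sits on C4 of the pyrone, the ring oxygen sits on C3, and a furan ring sits on C2 of the alkyne. The step drawn here, read from left to right, is a Diels-Alder reaction of a 2-pyrone with an alkyne.

The pyrone `O=c1o[cH:3][cH:5][cH:6][c:4]1C(F)(F)F` is a six-membered ring made of the ring oxygen, the carbonyl carbon and the four carbons C3, C5, C6 and C4. The carbonyl carbon stands between the ring oxygen and C4. C3 carries one hydrogen, and C5 and C6, which lie between C3 and C4, carry one hydrogen each. Written with alternating bonds, the ring has the double bonds C5-C3 and C4-C6 and the single bond C6-C5, and C3 and C4 are the ends of that diene. The alkyne `[CH:1]#[C:2]c1ccco1` has a terminal carbon C1 with one hydrogen, triple-bonded to C2, and C2 is joined to the furan ring at the carbon beside the furan oxygen.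

Two bonds form: C4-C1, between the carbon with the trifluoromethyl group and the alkyne end with the hydrogen, and C3-C2, between the carbon with the ring oxygen and the alkyne end with the furan ring. C4-C6 drops to a single bond, C5-C3 drops to a single bond, C6-C5 rises to a double bond, and the triple bond C1-C2 becomes a double bond.

New in the product is a six-membered carbon ring of C3, C5, C6, C4, C1 and C2. C3 and C4 are now bridgeheads linked by three two-atom bridges: C5 and C6, C1 and C2, and the ring oxygen with the carbonyl carbon. C3 bears its hydrogen and the ring oxygen, C4 the trifluoromethyl group and the carbonyl carbon, C1 a hydrogen and C2 the furan ring.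

Barriers from the separated molecules, in electronic energy, in the gas phase, on geometries optimised at B3LYP-D3(BJ)/def2-SVP. At B3LYP/def2-SVP this step's barrier is 25.3 kcal/mol, at B3LYP-D3(BJ)/def2-SVP 15.9 kcal/mol: a move by -9.4 kcal/mol. Its class, 163 steps computed alike, has a median of -9.9 kcal/mol for that change, with eight of ten from -11.0 kcal/mol to -8.7 kcal/mol: this step lies inside that span. A next step of this class computed alike: its barrier at B3LYP/def2-SVP plus the class's median, give or take 1.2 kcal/mol, is what to expect at B3LYP-D3(BJ)/def2-SVP: it held in eight of ten or more of these steps. For this step too the sum came within the allowance: 15.4 kcal/mol, 0.5 kcal/mol from its barrier at B3LYP-D3(BJ)/def2-SVP; without the median added the miss is 9.4 kcal/mol; this step is one of the 163 steps counted.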